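`C[C@@H]1[C@@H](C=O)[C@@:6]2(C)[N:7]=[CH:3][C@@H:5]1[N:9]=[N:8]2>>C[C@@H]1[C@@H](C=O)[C:6](C)=[N:7][CH:3]=[CH:5]1.[N:9]#[N:8]`

`C[C@H]1[C@H](S(C)(=O)=O)[C@:6]2(C)[N:7]=[CH:3][C@H:5]1[N:9]=[N:8]2>>C[C@H]1[C@H](S(C)(=O)=O)[C:6](C)=[N:7][CH:3]=[CH:5]1.[N:9]#[N:8]`

The pair shown is made of two reactions of a single class: each time, from left to right as drawn, a retro-Diels-Alder loss of dinitrogen from the bridged adduct of an azine and an alkene or allene.

The one change from the formyl member to the methylsulfonyl member is the group on a single ring carbon: a formyl group in one, a methylsulfonyl group in the other. The left-hand side of each reaction is one bridged bicyclic molecule with C5 and C6 as its bridgeheads. Three two-atom bridges join these bridgeheads: N7 and C3, N9 and N8, and a pair of unlabelled ring carbons. C6 also carries a methyl group. Of the unlabelled pair, the carbon bonded to C5 bears a second methyl group. The right-hand side of each reaction holds dinitrogen and a six-membered ring with one nitrogen in it. In both members, C6-N8 and N9-C5 break, which releases N8 and N9 as dinitrogen, and N8-N9 rises to a triple bond. C6-N7 rises to a double bond, C5-C3 rises to a double bond, and C3-N7 drops to a single bond. On both sides of each reaction, the changed group stands on the unlabelled ring carbon bonded to C6, next to an atom whose bonds change.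

The same structures, those optimised in the gas phase, are used in both media; a difference of 1.0 kcal/mol or less is too close to call; above that, the lower reaction energy is the more negative or less positive one; the four reaction energies are electronic energies, computed at B3LYP-D3(BJ)/def2-SVP; a reaction energy is, for both members, the difference between the separate, relaxed molecules of the two sides, left-hand side subtracted from right-hand side.

In the gas phase, -31.3 kcal/mol is computed as the reaction energy of the formyl member, -34.4 kcal/mol as that of the methylsulfonyl member: the methylsulfonyl member is lower in reaction energy by 3.1 kcal/mol.

The reaction energies in a conductor-like polarizable continuum model of toluene are -30.3 kcal/mol (the formyl member) and -33.0 kcal/mol (the methylsulfonyl member); the methylsulfonyl member's reaction energy is the lower of the two, by 2.7 kcal/mol.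

Run the methylsulfonyl member's reaction forwards and the formyl member's backwards, on paper: the energy of that exchange is the methylsulfonyl member's reaction energy less the formyl member's.

Putting the conductor-like model of toluene in place of the gas phase shifts the formyl member's reaction energy by +1.0 kcal/mol and the methylsulfonyl member's by +1.4 kcal/mol; that takes the difference from -3.1 kcal/mol to -2.7 kcal/mol: a change of 0.4 kcal/mol.

For this class the count runs over 416 pairs, which draw on 385 reactions: a pair's difference changes by a median of 0.2 kcal/mol, against 1.3 kcal/mol for a reaction energy alone, both as sizes; in eight pairs out of ten the change is 0.4 kcal/mol or less; a lower member can be named in the gas phase in 191 pairs: in the conductor-like model of toluene the same member is lower in 179, the other in none, and the call is too close in 12; this pair is one of the pairs counted for the class.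

If a pair is a new one of this class, estimate the difference in the conductor-like model of toluene by the one in the gas phase; eight times out of ten the two lie within 0.4 kcal/mol; the lower member stays the lower in 179 of 191 pairs that can be ranked; one reaction energy alone shifts by 1.3 kcal/mol in the median, at least double the 0.2 kcal/mol of a difference; the accuracy of the continuum model is not what these counts test.

Carried over unchanged, this pair's difference would be off by 0.4 kcal/mol, within the 0.4 kcal/mol allowed; and the methylsulfonyl member keeps the lower reaction energy from the gas phase to the conductor-like model of toluene.

How often such an estimate holds was counted on some computed cases of the class; for further cases it may hold less often.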